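`C[S@:8](=O)C1CC1.Clc1ccc([C:3](=[O:1])[O:5][OH:2])cc1`

S8 in `C[S@:8](=O)C1CC1` carries a methyl group, a cyclopropyl ring and one oxygen. In `Clc1ccc([C:3](=[O:1])[O:5][OH:2])cc1` the peroxide bond O2-O5 has H2 on O2, and O5 is attached to the carbonyl carbon C3, whose other oxygen is O1. C3 hangs on a benzene ring with a chlorine para to it.

The whole step as drawn: `C[S@:8](=O)C1CC1.Clc1ccc([C:3](=[O:1])[O:5][OH:2])cc1>>C[S@:8](=O)(C1CC1)=[O:2].Clc1ccc([C:3]([OH:1])=[O:5])cc1`

As drawn, from left to right, this step is an oxidation of a sulfoxide to a sulfone by a peracid.

Reading the two sides against each other: S8-O2 forms and O2-O5 breaks. O2-H2 breaks and H2-O1 forms. C3-O1 drops to a single bond, and O5-C3 rises to a double bond.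

The forecaster reasoned that the oxygen already on S8 would make the sulfur a weaker nucleophile, which would raise the barrier. The methyl and cyclopropyl groups should neither help nor hinder much. The forecaster reasoned that the chlorine would make the peroxide oxygen more electrophilic and lower the barrier somewhat. For the overall energy, the forecaster expected a downhill step. It reasoned that a weak O2-O5 bond would be traded for a strong sulfur-oxygen bond. The hydrogen shift should be roughly neutral.

So how high is the saddle point? Barriers are counted from the separated molecules; unless something else is named they are given in electronic energy, in the gas phase, at ωB97M-V/def2-TZVP//B3LYP-D3(BJ)/def2-SVP. The calculation finds a barrier in electronic energy above the separated molecules at ωB97M-V/def2-TZVP//B3LYP-D3(BJ)/def2-SVP in the gas phase that comes to 15.8 kcal/mol. The blind forecast of 17.0 kcal/mol for the barrier in electronic energy above the separated molecules at ωB97M-V/def2-TZVP//B3LYP-D3(BJ)/def2-SVP in the gas phase came out 1.2 kcal/mol too high, which counts as a hit.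

Now the kinds of energy, one at a time, same saddle point. Zero-point energy is the vibrational energy that every molecule keeps in its lowest vibrational state. Including it leaves a barrier in electronic energy with zero-point energy above the separated molecules at ωB97M-V/def2-TZVP//B3LYP-D3(BJ)/def2-SVP in the gas phase that comes to 15.9 kcal/mol. Thermal corrections then bring a barrier in enthalpy above the separated molecules at ωB97M-V/def2-TZVP//B3LYP-D3(BJ)/def2-SVP in the gas phase that comes to 16.0 kcal/mol. The next rung is a barrier in free energy (harmonic, 1 atm) above the separated molecules at ωB97M-V/def2-TZVP//B3LYP-D3(BJ)/def2-SVP in the gas phase that comes to 27.5 kcal/mol. For comparison, going from electronic energy to free energy (harmonic, 1 atm) at B3LYP-D3(BJ)/def2-SVP in the gas phase raises the barrier, counted from the separated molecules, by 11.7 kcal/mol. Treating the low modes separately gives a barrier in free energy (low modes after Grimme, 1 atm) above the separated molecules at ωB97M-V/def2-TZVP//B3LYP-D3(BJ)/def2-SVP in the gas phase that comes to 29.1 kcal/mol. Changing the standard state instead gives a barrier in free energy (harmonic, 1 M) above the separated molecules at ωB97M-V/def2-TZVP//B3LYP-D3(BJ)/def2-SVP in the gas phase that comes to 25.6 kcal/mol. Both changes at once leave a barrier in free energy (low modes after Grimme, 1 M) above the separated molecules at ωB97M-V/def2-TZVP//B3LYP-D3(BJ)/def2-SVP in the gas phase that comes to 27.2 kcal/mol.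

Next question: what does the method do, with the structures left untouched? With the saddle point and the minima on both sides kept as optimised at B3LYP-D3(BJ)/def2-SVP, the barrier in electronic energy above the separated molecules in the gas phase comes to 4.9 kcal/mol at B3LYP-D3(BJ)/def2-SVP, 17.5 kcal/mol at M06-2X/6-31G(d), 19.5 kcal/mol at M06-2X/def2-TZVP, 14.5 kcal/mol at ωB97X-D/def2-SVP and 15.8 kcal/mol at ωB97M-V/def2-TZVP. Each shift on its own, starting with the smaller basis: set against B3LYP-D3(BJ)/def2-SVP, M06-2X/6-31G(d)//B3LYP-D3(BJ)/def2-SVP raises the barrier, counted from the separated molecules, by 12.6 kcal/mol, both in electronic energy in the gas phase. Then the larger basis: set against B3LYP-D3(BJ)/def2-SVP, M06-2X/def2-TZVP//B3LYP-D3(BJ)/def2-SVP raises the barrier, counted from the separated molecules, by 14.6 kcal/mol, both in electronic energy in the gas phase. And the remaining one: set against B3LYP-D3(BJ)/def2-SVP, ωB97X-D/def2-SVP//B3LYP-D3(BJ)/def2-SVP raises the barrier, counted from the separated molecules, by 9.6 kcal/mol, both in electronic energy in the gas phase.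

Last, where the step leads. It closes with a -67.6 kcal/mol reaction energy in electronic energy between the minima at the two ends of the path at B3LYP-D3(BJ)/def2-SVP in the gas phase. It also carries a -81.5 kcal/mol reaction energy in electronic energy between the minima at the two ends of the path at ωB97M-V/def2-TZVP//B3LYP-D3(BJ)/def2-SVP in the gas phase. Finally comes a -72.4 kcal/mol reaction energy in electronic energy between the separate, relaxed molecules of the two sides at ωB97M-V/def2-TZVP//B3LYP-D3(BJ)/def2-SVP in the gas phase. The blind forecast of -58.0 kcal/mol for the reaction energy in electronic energy between the separate, relaxed molecules of the two sides at ωB97M-V/def2-TZVP//B3LYP-D3(BJ)/def2-SVP in the gas phase came out 14.4 kcal/mol too high.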